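`C1CC1[N+:3](=[CH2:6])[O-:1].C1[CH:2]=[CH:5]1`

A cyclopropyl group sits on N3, the central atom of the nitrone, in the reaction as drawn: `C1CC1[N+:3](=[CH2:6])[O-:1].C1[CH:2]=[CH:5]1>>C1CC1[N:3]1[CH2:6][C@H:2]2C[C@H:5]2[O:1]1`. The step drawn here, read from left to right, is a 1,3-dipolar cycloaddition of a nitrone to an alkene.

What stands at the two ends of the nitrone? C6 is a methylene carbon with two hydrogens and no further substituent, joined to N3 by a double bond. O1 is bonded to N3 alone and bears the formal negative charge, while N3 bears the formal positive charge. The cyclopropyl ring holds none of the reacting atoms and stands unchanged in the product.

What does the other molecule bring? Cyclopropene is a ring of three carbons. C2 and C5 are its two alkene carbons, each bearing one hydrogen and no substituent, and both are bonded to the unlabelled methylene carbon of the ring.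

Which bonds change? Two bonds form: C6-C2 joins the methylene end of the nitrone to one alkene carbon, and O1-C5 joins the oxygen to the other. C2-C5 drops to a single bond, and C6-N3 drops to a single bond. At the saddle point the reacting atoms form a ring of five atoms, and the transition state is endo.

What is new in the product? A five-membered ring of N3, C6, C2, C5 and O1 now stands, sharing C2-C5 with the three-membered carbon ring. N3 and O1 carry no formal charge.

Gas phase, electronic energies, barriers from the complex of the two partners; the geometries come from B3LYP-D3(BJ)/def2-SVP. From the separated molecules this step's barrier at B3LYP-D3(BJ)/def2-SVP reads 1.9 kcal/mol; they first bind to a complex 5.6 kcal/mol below them, and from that complex the barriers here are counted. The depth of the complex is no sharp number here: in a double-zeta basis close partners borrow each other's basis functions, and that lowers both the complex and the transition state by a few kcal/mol against the separated molecules.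

This step's barrier is 7.5 kcal/mol at B3LYP-D3(BJ)/def2-SVP and 10.7 kcal/mol at ωB97M-V/def2-TZVP: it moves by +3.2 kcal/mol. Over 386 steps of the class, computed alike, that change has a median of +2.8 kcal/mol; its middle eight tenths run from +1.4 kcal/mol to +4.1 kcal/mol: this step lies inside that span. A next step of this class computed alike: its barrier at B3LYP-D3(BJ)/def2-SVP plus the class's median, give or take 1.4 kcal/mol, is what to expect at ωB97M-V/def2-TZVP: it held in eight of ten or more of these steps. For this step too the sum came within the allowance: 10.3 kcal/mol, 0.4 kcal/mol from its barrier at ωB97M-V/def2-TZVP; without the median added the miss is 3.2 kcal/mol; this step is itself among the 386 steps counted.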